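The bonds to be made and broken carry their atom labels in the reaction as drawn: `[BH3-:8][NH3+:3].CC(C)/[CH:2]=[N:5]/C>>[BH2:8][NH2:3].CC(C)[CH2:2][NH:5]C`. As drawn, from left to right, this step is a transfer of two hydrogens from an amine borane to an imine.

On the left stand two separate molecules. The amine borane has B8 joined to N3 by a single bond. B8 carries three hydrogens, one of them H8, and is drawn with a formal negative charge. N3 also carries three hydrogens, one of them H3, and is drawn with a formal positive charge. The imine has a double bond between C2 and N5. C2 bears one hydrogen of its own and an isopropyl group, while N5 bears a methyl group and no hydrogen. The bonds to the isopropyl and methyl groups stand unchanged on both sides of the arrow.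

Two bonds have to form: H3-N5 and H8-C2. Two have to break: H3-N3 and B8-H8. H3 is bonded to N3 on the left and to N5 on the right. H8 is bonded to B8 on the left and to C2 on the right. H3 and H8 are the only atoms that change partner between the two molecules. C2-N5 drops to a single bond.

Two molecules stand on the right as well. The amine is new: C2 now bears two hydrogens and the isopropyl group, and N5 bears one hydrogen and the methyl group. In the other product B8 and N3 remain bonded, each with two hydrogens and with no formal charge drawn.

Both barriers count from the separated molecules, at B3LYP-D3(BJ)/def2-SVP in the gas phase, with geometries and harmonic frequencies of that level; in this class two molecules meet at the saddle point. Zero-point energy is what a molecule's vibrations keep at absolute zero; a barrier takes in its change from starting point to saddle point. This reaction's barrier: 4.7 kcal/mol in electronic energy, 3.2 kcal/mol with zero-point energy; the correction is -1.5 kcal/mol. Over 49 counted reactions of the class: a median of -1.3 kcal/mol, -1.9 kcal/mol to -0.8 kcal/mol for four in five. A margin of 0.6 kcal/mol around the electronic barrier less 1.3 kcal/mol took in at least four in five of these reactions: keep it for a further reaction. Here: 4.7 kcal/mol less 1.3 kcal/mol leaves 3.4 kcal/mol, against 3.2 kcal/mol computed: 0.2 kcal/mol apart, inside the margin. With the geometries unchanged, a better level, ωB97M-V/def2-TZVP, gives this step an electronic barrier of 11.8 kcal/mol.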